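The question is how the step `N#Cc1cccc(-c2ccc(-[c:2]3[n:1][s:4][c:8](=O)[o:9]3)o2)c1>>N#Cc1cccc(-c2ccc([C:2]#[N+:1][S-:4])o2)c1.O=[C:8]=[O:9]` runs, bond by bond, and how high its barrier stands.

The ring of `N#Cc1cccc(-c2ccc(-[c:2]3[n:1][s:4][c:8](=O)[o:9]3)o2)c1` has five atoms. C2 bears a furan ring, and the far side of that furan ring carries a benzene ring with a cyano group. C2 is also bonded to N1 and O9. N1 is joined to S4, and S4 is joined to C8. C8 bears a carbonyl oxygen and is bonded to O9, which closes the ring. As drawn, from left to right, this step is a loss of carbon dioxide from a 1,3,4-oxathiazol-2-one to a nitrile sulfide. Two ring bonds break, C2-O9 and S4-C8, and no new bond forms as drawn. The fragments are the nitrile sulfide `N#Cc1cccc(-c2ccc(C#[N+][S-])o2)c1` and carbon dioxide, `O=C=O`.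

The forecaster reasoned that the closed, conjugated ring would resist opening. It expected the linear dipole to gain only weak help from the furan ring on C2. The forecaster judged S4-C8 to be the weakest ring bond, and it expected that bond to change before C2-O9. It reasoned that stretching S4-C8 would let C8 relax toward carbon dioxide. It pictured C2-O9 resisting within its conjugated fragment. The forecaster reasoned that the ring would have to open before the dipole could straighten, so the transition state should be central. It expected both bonds to break through a single saddle point, in one stage.

Now to the calculation. Throughout, energies are given in electronic energy at B3LYP-D3(BJ)/def2-SVP in the gas phase, unless something else is named, and a barrier is counted from the minimum at the reactant end of the path. Likewise, by bond order is meant the Wiberg bond order in the IAO basis.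

Start with C2-O9 and S4-C8: 1% into the stretch of the path in which the bonds change, the electronic energy at B3LYP-D3(BJ)/def2-SVP in the gas phase stands at 6.2 kcal/mol above the minimum at the reactant end of the path; C2-O9 is 1.43 Å long (bond order 0.97), S4-C8 is 1.86 Å long (0.97).

Where does the transition state lie? The transition state comes at 50% of the stretch of the path in which the bonds change. The blind forecast that the transition state would be central does not hold: the two breaking bonds have made 62% of their change in bond order at the transition state, on average: by that measure (under 40% early, over 60% late) it is late; where it lies on the way, in per cent of the stretch, is another measure. At this saddle point, at the transition state, S4-C8 is less advanced than C2-O9.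

Do C2-O9 and S4-C8 change together or one after the other? C2-O9 is half changed at 35% of the stretch of the path in which the bonds change, and S4-C8 is half changed at 49% of that stretch. The blind forecast that S4-C8 would change before C2-O9 along the path has the numbers leaning against it: they put C2-O9 ahead, though not by enough on every measure for a firm call.

On the form of the path, the forecast that the path would run in one stage holds: along the path the bonds change in one stage.

How high is the barrier? The calculation gives a barrier of 44.0 kcal/mol in electronic energy above the minimum at the reactant end of the path at ωB97M-V/def2-TZVP//B3LYP-D3(BJ)/def2-SVP in the gas phase. The path itself stands at a barrier of 35.6 kcal/mol in electronic energy above the minimum at the reactant end of the path at B3LYP-D3(BJ)/def2-SVP in the gas phase. The blind forecast of 31.0 kcal/mol for the barrier in electronic energy above the minimum at the reactant end of the path at B3LYP-D3(BJ)/def2-SVP in the gas phase was 4.6 kcal/mol too low.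

Look again at C2-O9 and S4-C8: 99% into the stretch of the path in which the bonds change, the electronic energy at B3LYP-D3(BJ)/def2-SVP in the gas phase stands at 20.1 kcal/mol above the minimum at the reactant end of the path; C2-O9 is 2.45 Å long (bond order 0.02), S4-C8 is 2.71 Å long (0.10). The point at 99% of that stretch is not the path's end: its energy stands 12.3 kcal/mol above the minimum at the product end of the path. The step carries a reaction energy of 7.8 kcal/mol in electronic energy between the minima at the two ends of the path at B3LYP-D3(BJ)/def2-SVP in the gas phase. B3LYP-D3(BJ)/def2-SVP puts this step's reaction energy too low: on the same geometries ωB97M-V/def2-TZVP gives +18.1 kcal/mol.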